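The case is a cycloaddition between the diazo compound `COC(=O)[C:1](C#N)=[N+:2]=[N-:8]` and the enal `O=C[CH:3]=[CH2:9]`. As drawn, C1 of the diazo compound bears two substituents, a methyl ester group and a cyano group, and it is joined to N2, which carries the formal positive charge. N8, the terminal nitrogen, carries the formal negative charge. In the enal the formyl group sits on C3, while C9 is an unsubstituted methylene end. The product `COC(=O)[C@:1]1(C#N)[N:2]=[N:8][C@H:3](C=O)[CH2:9]1` is a five-membered ring holding two adjacent nitrogen atoms.

Comparing the two sides of the equation shows which bonds are involved. C1-C9 forms, linking the carbon that holds the ester and cyano groups to the methylene end. N8-C3 forms, linking the terminal nitrogen to the carbon next to the formyl group. C1-N2 drops to a single bond, and C9-C3 drops to a single bond. The two nitrogen atoms remain joined in the product, where they are drawn with a double bond.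

The structures leave several matters open. Where on the path does the transition state lie? How long are the two new bonds there, and what bond orders do they have? How high is the barrier? Do the bond changes occur in one stage or in several?

Two conventions are needed for the discussion. On the bond orders, the bond orders are of Wiberg's kind, in the IAO basis. On the energies, what follows is electronic energy at B3LYP-D3(BJ)/def2-SVP in the gas phase wherever nothing else is named, with each barrier counted from the complex of the two partners.

The place to look on the path is the top of the energy profile, where the reacting atoms form a ring of five atoms and both new contacts can be inspected side by side. In the computed path, 41% into the stretch of the path in which the bonds change, the electronic energy at B3LYP-D3(BJ)/def2-SVP in the gas phase stands at 19.1 kcal/mol above the complex of the two partners; C1-C9 is 2.10 Å long (bond order 0.43), N8-C3 is 2.28 Å long (0.30). This point is the saddle point itself, as the transition state lies at 41% of the stretch of the path in which the bonds change. On its character, judged by how far the bond changes have come, the transition state is early.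

The height of the saddle point can be quoted at two levels. The geometry level yields a barrier of 19.1 kcal/mol in electronic energy above the complex of the two partners at B3LYP-D3(BJ)/def2-SVP in the gas phase. A single-point evaluation on the same geometry yields a barrier of 21.8 kcal/mol in electronic energy above the complex of the two partners at ωB97M-V/def2-TZVP//B3LYP-D3(BJ)/def2-SVP in the gas phase.

As to the shape of the process, along the path the bonds change in one stage. The progress of each new bond is located individually. For the carbon-carbon contact, C1-C9 reaches half of its change at 44% of the stretch of the path in which the bonds change. For the nitrogen-carbon contact, N8-C3 reaches half of its change at 58% of that stretch.

What remains to be inspected is the product side of the saddle point, again with attention to the lengths and bond orders of the two ring-closing bonds and to the energy relative to the starting complex. There, 76% into the stretch of the path in which the bonds change, the electronic energy at B3LYP-D3(BJ)/def2-SVP in the gas phase stands at 3.3 kcal/mol above the complex of the two partners; C1-C9 is 1.63 Å long (bond order 0.89), N8-C3 is 1.95 Å long (0.66).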